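`COC(=O)[C@]1(OC(C)=O)C[C@@H:9]2[N:5]=[N:4][C@H:6]1[CH:3]=[N:1]2`

I read the drawing first. C6 carries one hydrogen and is bonded to N4, to C3 and to a quaternary carbon. That quaternary carbon bears an ester group and an acetoxy group. C9 also carries one hydrogen and is bonded to N5, to N1 and to a methylene carbon. The methylene carbon links C9 to the quaternary carbon. N4 and N5 are joined by a double bond, and so are C3 and N1. The step as drawn is `COC(=O)[C@]1(OC(C)=O)C[C@@H:9]2[N:5]=[N:4][C@H:6]1[CH:3]=[N:1]2>>COC(=O)[C@]1(OC(C)=O)C[CH:9]=[N:1][CH:3]=[CH:6]1.[N:4]#[N:5]`.

Now I commit to the bond changes. Two bonds break: C6-N4 and N5-C9. N4 and N5 leave as dinitrogen, so N4-N5 rises to a triple bond. In the ring that stays, C6-C3 rises to a double bond. C9-N1 rises to a double bond as well, and N1-C3 drops to a single bond. As drawn, from left to right, this step is a retro-Diels-Alder loss of dinitrogen from the bicyclic adduct of an azine and an alkene.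

What should happen? The forecaster reasoned that an electron deficiency at C6 would spread into the C3-N1 double bond. It reasoned that C6-N4 would therefore stretch before N5-C9. The forecaster expected one stage with no stable intermediate between the two breakages. The forecaster reasoned that losing dinitrogen would release a great deal of energy and that the ring would gain conjugation. An early transition state should come of that. The conjugation at C6 should lower the barrier against a saturated analogue. The forecaster guessed a figure for it.

I turn to the path. What follows is electronic energy at B3LYP-D3(BJ)/def2-SVP in the gas phase wherever nothing else is named, with each barrier counted from the minimum at the reactant end of the path. By bond order is meant the Wiberg bond order in the IAO basis, by charge the IAO charge.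

Where does the transition state lie? The transition state comes at 27% of the stretch of the path in which the bonds change. I watch C6-N4 and N5-C9 at that point. At 27% of the stretch of the path in which the bonds change the electronic energy at B3LYP-D3(BJ)/def2-SVP in the gas phase is 7.7 kcal/mol above the minimum at the reactant end of the path, with C6-N4 at 1.88 Å (bond order 0.55), N5-C9 at 1.78 Å (0.60).

How high is the climb? The calculation gives a barrier of 11.0 kcal/mol in electronic energy above the minimum at the reactant end of the path at ωB97M-V/def2-TZVP//B3LYP-D3(BJ)/def2-SVP in the gas phase. The path's own figure is a barrier of 7.7 kcal/mol in electronic energy above the minimum at the reactant end of the path at B3LYP-D3(BJ)/def2-SVP in the gas phase. The blind forecast of 25.0 kcal/mol for the barrier in electronic energy above the minimum at the reactant end of the path at B3LYP-D3(BJ)/def2-SVP in the gas phase was 17.3 kcal/mol too high.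

Concerning the position of the saddle point, the blind forecast that the transition state would be early holds: the two breaking bonds have made 39% of their change in bond order at the transition state, on average: by that measure (under 40% early, over 60% late) it is early; where it lies on the way, in per cent of the stretch, is another measure.

Do C6-N4 and N5-C9 change together or one after the other? C6-N4 reaches half of its change at 33% of the stretch of the path in which the bonds change, and N5-C9 reaches half of its change at 36% of that stretch. The blind forecast that C6-N4 would change before N5-C9 along the path stays open: the calculation does not settle it.

As for the shape of the whole path, the forecast that the path would run in one stage holds: along the path the bonds change in one stage.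

I look at C6-N4 and N5-C9 once more, at the last point I need. At 100% of the stretch of the path in which the bonds change the electronic energy at B3LYP-D3(BJ)/def2-SVP in the gas phase is 21.3 kcal/mol below the minimum at the reactant end of the path, with C6-N4 at 2.52 Å (bond order 0.05), N5-C9 at 2.53 Å (0.05). The point at 100% of that stretch is not the path's end: its energy stands 13.6 kcal/mol above the minimum at the product end of the path. The whole step has a -34.9 kcal/mol reaction energy in electronic energy between the minima at the two ends of the path at B3LYP-D3(BJ)/def2-SVP in the gas phase.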